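Student: What changes between the atoms of this boron adduct, and how firmly can its barrier be stated?

Tutor: Let us start from what is drawn: `O=[N+]([O-])c1ccc([CH:5]=[O+:4][BH3-:9])cc1>>O=[N+]([O-])c1ccc([CH2:5][O:4][BH2:9])cc1`. As drawn, from left to right, this step is a hydride shift from boron to carbon in the Lewis adduct of a borane and a carbonyl compound.

Take the left side group by group. C5 is a carbonyl carbon. It carries one hydrogen of its own and is joined to a six-membered benzene ring, with a nitro group at the ring position para to C5. C5 is doubly bonded to O4, and O4 bears a formal positive charge. O4 is also bonded to B9, which bears a formal negative charge. B9 carries three hydrogens, and H9 is the one of them that moves. The other two stay on boron through the step. The reactant is thus one molecule, a carbonyl compound and a borane joined through oxygen. The nitro group carries its own pair of formal charges, positive on nitrogen and negative on one oxygen, and none of its bonds changes. The benzene ring stays as drawn as well.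

Now the reacting atoms. B9 and C5 are both neighbours of O4, so H9 leaves one neighbour of O4 and ends on the other. The B9-H9 bond breaks and the H9-C5 bond forms. The C5-O4 bond drops to a single bond. The drawing shows B9-O4 as a single bond on both sides. In the product, C5 bears two hydrogens beside the ring, O4 and B9 carry no formal charge, and B9 has three neighbours where it had four.

Barriers from the reactant at its lowest located minimum, in electronic energy, in the gas phase, on geometries optimised at B3LYP-D3(BJ)/def2-SVP. From M06-2X/def2-TZVP to ωB97M-V/def2-TZVP this step's barrier goes from 13.5 kcal/mol to 13.2 kcal/mol: by -0.3 kcal/mol. Among the 120 steps of its class computed alike the median move is 0.0 kcal/mol; between -0.3 kcal/mol and +0.4 kcal/mol lie eight of ten: this step lies at the lower edge of that span. A small median move, 0.0 kcal/mol: what counts on a next step of this class computed alike is the allowance, 0.4 kcal/mol around the barrier at M06-2X/def2-TZVP with the median added: it held in eight of ten or more of these steps. This step's own sum, 13.5 kcal/mol, misses its barrier at ωB97M-V/def2-TZVP by 0.3 kcal/mol: within the allowance; without the median added the miss is 0.3 kcal/mol; this step is one of the 120 steps counted.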